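Notes to self, so I can find my way back into this one: `Fc1ccc([N:4]=[N+:6]=[N-:7])cc1.C[C:9]#[CH:2]>>C[c:9]1[n:4](-c2ccc(F)cc2)[n:6][n:7][cH:2]1`. Start with what sits where. N4 carries the fluorophenyl ring and is bonded to N6, and N6 is bonded to the terminal N7. On the other partner, C9 carries the methyl group and C2 carries the hydrogen, with a triple bond between the two carbons. N4-C9 and N7-C2 are the two new bonds. The product ring holds five atoms: N4, N6, N7, C2 and C9. In that ring the methyl group on C9 stands next to the fluorophenyl ring on N4.

The step drawn here, read from left to right, is a 1,3-dipolar cycloaddition of an azide to an alkyne.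

Before any numbers, here is what the structures alone suggested. The forecaster reasoned that the two partners have no strong polarity match. The barrier should then stay near that of an unactivated azide with a simple alkyne. The methyl group beside the aryl ring was expected to add a slight penalty to that barrier. The step as a whole should be strongly favourable. The forecaster reasoned that two pi bonds become two sigma bonds and that the stabilisation of the new ring adds to that gain.

Now the calculation. The level is ωB97M-V/def2-TZVP//B3LYP-D3(BJ)/def2-SVP in the gas phase, the energies are given in electronic energy and a barrier is counted from the separated molecules, unless something else is named. The saddle point, where the reacting atoms form a ring of five, has a barrier of 20.3 kcal/mol above the separated molecules, in electronic energy at ωB97M-V/def2-TZVP//B3LYP-D3(BJ)/def2-SVP in the gas phase. On the height of this saddle point, the blind forecast of 25.0 kcal/mol for the barrier in electronic energy above the separated molecules at ωB97M-V/def2-TZVP//B3LYP-D3(BJ)/def2-SVP in the gas phase turned out 4.7 kcal/mol too high.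

That was the bare electronic energy, so next I go through the other kinds, one at a time. Zero-point energy comes first, with a barrier of 21.2 kcal/mol above the separated molecules, in electronic energy with zero-point energy at ωB97M-V/def2-TZVP//B3LYP-D3(BJ)/def2-SVP in the gas phase.

The enthalpy of activation is the heat that must go in at constant pressure to take the starting molecules to the saddle point, meaning the electronic energy with its zero-point and thermal terms.

Here the calculation has a barrier of 20.7 kcal/mol above the separated molecules, in enthalpy at ωB97M-V/def2-TZVP//B3LYP-D3(BJ)/def2-SVP in the gas phase. The harmonic treatment of free energy gives a barrier of 32.2 kcal/mol above the separated molecules, in free energy (harmonic, 1 atm) at ωB97M-V/def2-TZVP//B3LYP-D3(BJ)/def2-SVP in the gas phase. Treating the low modes after Grimme gives a barrier of 32.8 kcal/mol above the separated molecules, in free energy (low modes after Grimme, 1 atm) at ωB97M-V/def2-TZVP//B3LYP-D3(BJ)/def2-SVP in the gas phase.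

The standard state is the last thing to vary. With the harmonic treatment, the other standard state gives a barrier of 30.3 kcal/mol above the separated molecules, in free energy (harmonic, 1 M) at ωB97M-V/def2-TZVP//B3LYP-D3(BJ)/def2-SVP in the gas phase. With the Grimme treatment it gives a barrier of 31.0 kcal/mol above the separated molecules, in free energy (low modes after Grimme, 1 M) at ωB97M-V/def2-TZVP//B3LYP-D3(BJ)/def2-SVP in the gas phase.

Back to electronic energy, to compare levels on unchanged geometries. With the saddle point and the minima on both sides kept as optimised at B3LYP-D3(BJ)/def2-SVP, the barrier in electronic energy above the separated molecules in the gas phase comes to 14.3 kcal/mol at B3LYP-D3(BJ)/def2-SVP, 17.6 kcal/mol at B3LYP-D3(BJ)/def2-TZVP, 22.8 kcal/mol at M06-2X/def2-TZVP, 17.0 kcal/mol at PBE0-D3(BJ)/def2-TZVP and 20.3 kcal/mol at ωB97M-V/def2-TZVP.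

Now the same comparison as shifts, one at a time. To begin with, with B3LYP-D3(BJ)/def2-SVP as the reference, B3LYP-D3(BJ)/def2-TZVP//B3LYP-D3(BJ)/def2-SVP gives a barrier, counted from the separated molecules, that is 3.3 kcal/mol higher, in electronic energy in the gas phase. Next, with B3LYP-D3(BJ)/def2-SVP as the reference, M06-2X/def2-TZVP//B3LYP-D3(BJ)/def2-SVP gives a barrier, counted from the separated molecules, that is 8.5 kcal/mol higher, in electronic energy in the gas phase. Finally, with B3LYP-D3(BJ)/def2-SVP as the reference, PBE0-D3(BJ)/def2-TZVP//B3LYP-D3(BJ)/def2-SVP gives a barrier, counted from the separated molecules, that is 2.7 kcal/mol higher, in electronic energy in the gas phase.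

Where does the step lead? It ends in `Cc1cnnn1-c1ccc(F)cc1`. The path carries a reaction energy that comes to -63.8 kcal/mol between the minima at the two ends of the path, in electronic energy at B3LYP-D3(BJ)/def2-SVP in the gas phase. It also carries a reaction energy that comes to -66.0 kcal/mol between the minima at the two ends of the path, in electronic energy at ωB97M-V/def2-TZVP//B3LYP-D3(BJ)/def2-SVP in the gas phase. The step has a reaction energy that comes to -70.7 kcal/mol between the separate, relaxed molecules of the two sides, in electronic energy at ωB97M-V/def2-TZVP//B3LYP-D3(BJ)/def2-SVP in the gas phase. The blind forecast of -62.0 kcal/mol for the reaction energy in electronic energy between the separate, relaxed molecules of the two sides at ωB97M-V/def2-TZVP//B3LYP-D3(BJ)/def2-SVP in the gas phase turned out 8.7 kcal/mol too high.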